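When this nitrone meets this alkyne, which alkyne carbon ends up carrying the oxygen? Let us put both molecules on the board. On the left we draw the nitrone `C1CC1[N+:4](=[CH2:7])[O-:8]`, with the cyclopropyl group on N4, the methylene end C7 and the oxygen O8. Beside it stands the alkyne `C[C:5]#[C:1]c1cccc(F)c1`: C5 carries the methyl group and C1 carries the fluorophenyl ring. The alkyne has two different ends, and either end can meet C7 or O8. Each new bond ties one end of the nitrone to one end of the alkyne, and there are two ways to pair them.

Here is path 2 as drawn: `C1CC1[N+:4](=[CH2:7])[O-:8].C[C:5]#[C:1]c1cccc(F)c1>>C[C:5]1=[C:1](c2cccc(F)c2)[CH2:7][N:4](C2CC2)[O:8]1`. C7-C1 forms and O8-C5 forms, and the product is `CC1=C(c2cccc(F)c2)CN(C2CC2)O1`, with the oxygen bonded to the methyl-bearing carbon and the methylene end bonded to the aryl-bearing carbon. Now path 1: `C1CC1[N+:4](=[CH2:7])[O-:8].C[C:5]#[C:1]c1cccc(F)c1>>C[C:5]1=[C:1](c2cccc(F)c2)[O:8][N:4](C2CC2)[CH2:7]1`. Here C7-C5 forms and O8-C1 forms, and we arrive at `C[C:5]1=[C:1](c2cccc(F)c2)[O:8][N:4](C2CC2)[CH2:7]1`, with the oxygen on the aryl-bearing carbon. Both products hold a ring of five atoms: O8, N4, C7 and the two alkyne carbons. On either path C7-N4 drops to a single bond, and the triple bond between C1 and C5 becomes the double bond of the ring. The fluorophenyl ring and the cyclopropyl group stay untouched on both paths.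

Three questions stand open. How high is the barrier on each path, counted from the same two molecules? On each path, do the two new bonds close evenly, or does one run ahead of the other? And what do the two alkyne carbons look like at each saddle point?

Let us walk each path up to its saddle point, where the reacting atoms form a ring of five atoms. We need one convention for talking about progress: by bond order is meant the Wiberg bond order in the IAO basis, by charge the IAO charge, at B3LYP-D3(BJ)/def2-SVP. The transition state is early in both paths.

Now the heights, and for those we fix a second convention: here the level is ωB97M-V/def2-TZVP//B3LYP-D3(BJ)/def2-SVP in the gas phase, energies are told in electronic energy and a barrier is measured from the separated molecules, save where something else is named. Both paths start from the same pair of molecules, and we can set them side by side directly: from path 2 to path 1 the barrier in electronic energy above the separated molecules at ωB97M-V/def2-TZVP//B3LYP-D3(BJ)/def2-SVP in the gas phase goes up by 1.4 kcal/mol, from 13.8 kcal/mol to 15.2 kcal/mol. Path 2 is favoured over path 1, of the paths computed. Only some of the levels tried name the same winner, and this verdict stands at ωB97M-V/def2-TZVP. What about the two products? The reaction energy in electronic energy between the separate, relaxed molecules of the two sides at ωB97M-V/def2-TZVP//B3LYP-D3(BJ)/def2-SVP in the gas phase on path 1, -49.1 kcal/mol, is higher than that on path 2, -51.5 kcal/mol.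

Let us go back to the saddle points themselves. How evenly do the new bonds close on path 2? At the transition state of path 2, C7-C1 and O8-C5 are about equally far along. And on path 1? At the transition state of path 1, O8-C1 is less advanced than C7-C5. Put on one scale, the synchronicity at the transition state of path 1, 0.73, is smaller than that at the transition state of path 2, 0.97. The two paths are about the same in the mean share of their change in bond order that the two forming bonds have made, the charge on C7 and the charge on O8, all at the transition state.

Next we look at the two alkyne carbons. Path 2 shows a charge of -0.12 e on C1 at the transition state of path 2 and a charge of 0.05 e on C5. Path 1 shows a charge of -0.02 e on C1 at the transition state of path 1 and a charge of -0.06 e on C5.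

One more line goes on the board: the barrier in electronic energy above the separated molecules at B3LYP-D3(BJ)/def2-SVP in the gas phase on path 2, 9.9 kcal/mol, and that on path 1, 9.6 kcal/mol, are about the same.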